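The reaction as drawn for the ethyl member is `CC[c:5]1o[cH:9][cH:6][cH:2]1.c1cc(C[CH:3]=[O:8])co1>>CC[C@@:5]12O[C@@H:9]([CH:6]=[CH:2]1)[C@H:3](Cc1ccoc1)[O:8]2`: the ring `CC[c:5]1[cH:2][cH:6][cH:9]o1` meets the aldehyde `[O:8]=[CH:3]Cc1ccoc1`. The bromo member starts from `Br[c:5]1[cH:2][cH:6][cH:9]o1` and the same aldehyde. In both, the carbonyl carbon C3 bonds to ring carbon C9 and the carbonyl oxygen O8 bonds to ring carbon C5, so two bonds form, C9-C3 and C5-O8. C3-O8 drops to a single bond. Inside the ring, C2-C5 and C9-C6 drop to single bonds, and C6-C2 rises to a double bond. The one change is the group on C5, an ethyl group or a bromine atom, and it sits directly on an atom that gains a bond. C9 carries a hydrogen in both members.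

The forecaster reasoned that positive character would build on the ring as C9-C3 forms. It expected that character to concentrate on C5. The ethyl group should stabilize it through its sigma bonds and should raise the energy of the ring's filled frontier orbital. Bromine was thought to do the opposite on balance through its strong inductive pull. The forecaster concluded that the ethyl member would have the lower barrier, and it guessed a figure for the gap as well.

What follows is electronic energy at ωB97M-V/def2-TZVP on geometries from B3LYP-D3(BJ)/def2-SVP in the gas phase, with each barrier counted from the separated molecules, wherever nothing else is named. On the direction of the effect, the blind forecast that the ethyl member would have the lower barrier holds: the barrier in electronic energy above the separated molecules at ωB97M-V/def2-TZVP//B3LYP-D3(BJ)/def2-SVP in the gas phase for the bromo member, 24.8 kcal/mol, is higher than that for the ethyl member, 20.9 kcal/mol. The blind forecast of 2.0 kcal/mol for the gap by which the ethyl member would lie below the other, both barriers taken in electronic energy above the separated molecules at ωB97M-V/def2-TZVP//B3LYP-D3(BJ)/def2-SVP in the gas phase, came out 1.9 kcal/mol too small, which counts as a hit. Between the two members, the barrier in electronic energy above the separated molecules at ωB97M-V/def2-TZVP//B3LYP-D3(BJ)/def2-SVP in the gas phase of the bromo member lies 3.9 kcal/mol above that of the ethyl member.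

Both members are followed along the exo path, with a ring of six reacting atoms at the transition state. By bond order is meant the Wiberg bond order in the IAO basis, at B3LYP-D3(BJ)/def2-SVP. The group stands on C5. The bond to ask about next is C5-O8, and beside it stands C9-C3. The two saddle points show 1.86 Å for C9-C3 and 2.04 Å for C5-O8 at the transition state of the ethyl member and 1.82 Å for C9-C3 and 2.06 Å for C5-O8 at the transition state of the bromo member. The two members are about the same in the C5-O8 distance, the mean share of their change in bond order that the two forming bonds have made and the synchronicity, all at the transition state. The remaining comparison concerns the carbon-carbon bond: C9-C3 at the transition state of the bromo member, 1.82 Å, is shorter than that bond at the transition state of the ethyl member, 1.86 Å. Each member has its own account of progress: C9-C3 is further along than C5-O8 at the transition state of the ethyl member, and at the transition state of the bromo member, C5-O8 is less advanced than C9-C3. Along the path, the transition state is central in both members.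

The step ends at `CC[C@]12C=C[C@H](O1)[C@H](Cc1ccoc1)O2` for the ethyl member and at `Br[C@@]12C=C[C@@H](O1)[C@@H](Cc1ccoc1)O2` for the bromo member, and the reaction energy in electronic energy between the separate, relaxed molecules of the two sides at ωB97M-V/def2-TZVP//B3LYP-D3(BJ)/def2-SVP in the gas phase for the ethyl member, -2.5 kcal/mol, and that for the bromo member, -2.0 kcal/mol, are about the same. A second pair of barriers stands beside the first: the barrier in electronic energy above the separated molecules at B3LYP-D3(BJ)/def2-SVP in the gas phase for the ethyl member, 19.3 kcal/mol, is lower than that for the bromo member, 22.9 kcal/mol.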